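`C=[C:1]1[C-:7]=[C:8](C)[NH2+:5]1`

Of the bonds N5-C1 and C7-C1, which has to be broken and which has to be made double in `C=[C:1]1[C-:7]=[C:8](C)[NH2+:5]1>>C=[C:1]=[C:7]=[C:8](C)[NH2:5]`? In this step a carbon-nitrogen bond breaks and a carbon-carbon single bond becomes a double bond; the steps of its class, steps that start from one molecule, taken from a public data set and computed anew, all share this pattern of bonds between the same elements. Membership goes by the changing bonds and by which of them share an atom, not by what else the molecule bears; the largest member has 10 non-hydrogen atoms.

Now read the reactant with me. What do you see in `C=[C:1]1[C-:7]=[C:8](C)[NH2+:5]1`? C1, C7, C8 and N5 make up a four-membered ring. Going round it, C1 is joined to C7 by a single bond, C7 to C8 by a double bond, and C8 to N5 and N5 to C1 by single bonds. Outside the ring, C1 carries a methylene end through a double bond, and C8 carries a methyl group. Where are the charges? N5 bears two hydrogens and the formal positive charge, while C7 bears no hydrogen and the formal negative charge.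

Now the step itself. N5-C1 breaks, which opens the ring, and C7-C1 rises to a double bond. What is new in `C=[C:1]=[C:7]=[C:8](C)[NH2:5]`? You now have an open chain of four carbons, running from the methylene end through C1 and C7 to C8, with three double bonds in a row. C1 and C7 each bear two double bonds, and N5 is the neutral nitrogen of an amino group on C8.

Both barriers count from the minimum at the reactant end of the path, at B3LYP-D3(BJ)/def2-SVP, with geometries and harmonic frequencies of that level, as an ideal gas at 298.15 K and 1 atm; in this class one molecule passes through the saddle point. Three terms lead from the electronic barrier to the free energy of activation: zero-point energy, thermal enthalpy, and minus the temperature times the entropy, each as a change. In free energy the barrier of this step reads 2.1 kcal/mol, in electronic energy 3.2 kcal/mol: they differ by the correction, -1.1 kcal/mol. In the 74 steps counted for this class the median correction is -1.0 kcal/mol, four in five from -1.6 kcal/mol to -0.5 kcal/mol; this step's correction lies inside that range. An estimate for a further step of the class: its electronic barrier with 1.0 kcal/mol taken off, give or take 0.6 kcal/mol; at least four counted steps in five bear that out. 3.2 kcal/mol less 1.0 kcal/mol leaves 2.2 kcal/mol; computed: 2.1 kcal/mol; the gap, 0.1 kcal/mol, lies inside the margin.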